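In `FC(F)(F)[C:8]#[N+:6][S-:9].CN(C)[C:5]#[N:3]>>CN(C)[c:5]1[s:9][n:6][c:8](C(F)(F)F)[n:3]1` two bonds have to be made, C8-N3 and S9-C5. Nothing has to be broken outright. C8-N6 and N3-C5 remain bonds between the same atoms on both sides of the arrow, yet each is drawn triple on the left and stands as a ring bond on the right.

As drawn, from left to right, this step is a 1,3-dipolar cycloaddition of a nitrile sulfide to a nitrile.

What does the nitrile sulfide bring? Its labelled form is `FC(F)(F)[C:8]#[N+:6][S-:9]`. The reacting part is a chain of three atoms: C8, N6 and S9. C8 is triply bonded to N6, which carries the formal positive charge. S9 stands at the end of the chain, is bound to N6 alone and carries the formal negative charge. C8 bears a trifluoromethyl group, a carbon with three fluorines on it.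

What does the nitrile bring? Its labelled form is `CN(C)[C:5]#[N:3]`. Here C5 is triply bonded to N3. N3 is the end of the molecule and bears no group. C5 bears a dimethylamino group, a nitrogen with two methyl groups on it. This partner is drawn with no formal charges.

Which atom meets which? The ends of the chain, C8 and S9, each take one atom of the nitrile. C8, the carbon with the trifluoromethyl group, is joined to N3, the nitrogen with no group. S9, the sulfur with no group, is joined to C5, the carbon with the dimethylamino group.

What stands at the end of the arrow? The product `CN(C)c1nc(C(F)(F)F)ns1` holds a five-membered ring of two carbons, two nitrogens and one sulfur. Its labelled form is `CN(C)[c:5]1[s:9][n:6][c:8](C(F)(F)F)[n:3]1`. Going round the ring from C5, the atoms run S9, N6, C8, N3 and back to C5. N3 thus stands between the two ring carbons, and each of these carbons keeps its group: the dimethylamino group on C5, the trifluoromethyl group on C8. The product is drawn with no formal charges on N6 or S9.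

Energies are electronic, at B3LYP-D3(BJ)/def2-SVP in the gas phase, counted from the complex of the two partners; how far a bond has come means the share made of its change in Wiberg bond order between the path's two ends. The barrier comes to 7.4 kcal/mol, the reaction energy to -59.8 kcal/mol. The saddle point has C8-N3 at 1.91 Å (bond order 0.38) and S9-C5 at 3.18 Å (bond order 0.11).

19%: so far, on the mean, the two forming bonds have come at the saddle point; over 55 steps of the class, computed alike, the median is 20%, and the middle eight tenths run from 17% to 22%: this step lies inside that span. Halved at the median of their reaction energies, -51.7 kcal/mol, these steps show a median of 18% at the saddle points of the more downhill half and of 21% in the other half: in this class the bonds have come less far at the saddle points of the more downhill steps; this step is of the more downhill half. The 154 classes computed alike, cut in three by their median reaction energies: in the most downhill third (-108.0 kcal/mol to -35.0 kcal/mol) the classes' saddle points lie at a median of 26%, in the middle third at 39%, in the third at the uphill end (-10.0 kcal/mol to +38.3 kcal/mol) at 51%; this step's class, at -51.7 kcal/mol, is of the first third; for related steps textbooks know this direction, the more downhill the earlier the saddle point, as the Hammond postulate. A next step of this step's class has 3 points to allow for around the class's median: eight of ten or more of its steps keep within that; less far the more downhill that next step is.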